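Which bonds have to be made and broken in `C[C:1](c1ccccc1)=[N+:4]=[N-:8].N#C[C:3]#[CH:9]>>C[C@:1]1(c2ccccc2)[N:4]=[N:8][CH:9]=[C:3]1C#N`? C1-C3 forms and N8-C9 forms. No bond breaks as drawn. C1-N4 drops to a single bond, C3-C9 drops to a double bond, and N4-N8 is drawn double on both sides of the arrow.

What does each molecule bring to this? The diazo compound `C[C:1](=[N+:4]=[N-:8])c1ccccc1` brings a chain of three atoms, C1, N4 and N8. C1 carries a methyl group and a phenyl ring and is double bonded to N4. N4 bears a formal positive charge, and the terminal N8 bears a formal negative charge. The alkyne `[CH:9]#[C:3]C#N` brings C3 and C9, joined by a triple bond. C3 carries the cyano group, and C9 carries a hydrogen.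

Which end meets which? The labels settle it. The carbon end of the diazo chain, C1, bonds to C3, the alkyne carbon with the cyano group. The nitrogen end, N8, bonds to C9, the alkyne carbon with the hydrogen.

What stands at the end of the step? The product `C[C@:1]1(c2ccccc2)[N:4]=[N:8][CH:9]=[C:3]1C#N` has a ring of five atoms, and going round it one meets C1, N4, N8, C9 and C3. C1 now has four single bonds, to the methyl group, the phenyl ring, N4 and C3, and it is a stereocentre, drawn as one of its two mirror forms. The formal charges of the diazo chain are gone. The ring holds a nitrogen-nitrogen double bond between N4 and N8 and a carbon-carbon double bond between C9 and C3, and the cyano group stays on C3.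

And between the two ends of the step? In the calculation the reacting atoms at the saddle point form a ring of five atoms, C1, N4, N8, C9 and C3.

How high is the barrier to this ring closure?

Energies are electronic, at B3LYP-D3(BJ)/def2-SVP; the barrier is counted from the complex of the two partners; each number in a solvent rests on single points at the gas-phase geometries and is set against the gas phase; 0.5 kcal/mol or less counts as about the same. The calculation gives this step a barrier of 13.0 kcal/mol in the gas phase.

In the conductor-like model acetonitrile lowers the barrier by 0.5 kcal/mol and toluene lowers it by 0.3 kcal/mol: both count as about the same as in the gas phase. In SMD acetonitrile lowers the barrier by 0.5 kcal/mol and toluene lowers it by 0.2 kcal/mol: both count as about the same as in the gas phase. The conductor-like model and SMD lie within 0.5 kcal/mol of each other in the barrier, for each solvent.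

Charges are IAO charges. The labelled atoms are the diazo carbon C1, the diazo nitrogens N4 and N8, and the alkyne carbons C3 and C9: at them C1-C3 and N8-C9 form, C1-N4 drops to a single bond, C3-C9 drops to a double bond, and N4-N8 is drawn double on both sides. At the transition state the labelled atoms bear about as much charge, signs aside, as at the reactant end of the path. Of every 100 steps computed alike whose labelled atoms bear about as much charge, signs aside, at the transition state, acetonitrile in the conductor-like model lowers the barrier in 51, leaves it about the same in 33 and raises it in 16: this step is one of the 33 with about the same barrier; in SMD acetonitrile leaves this step's barrier about the same.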